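Let us put the pair on the board, ethyl as `CC[N:4]=[N+:6]=[N-:7].COC(=O)OC[C:9]#[CH:8]>>CC[n:4]1[n:6][n:7][cH:8][c:9]1COC(=O)OC` and methyl as `C[N:4]=[N+:6]=[N-:7].COC(=O)OC[C:9]#[CH:8]>>COC(=O)OC[c:9]1[n:4](C)[n:6][n:7][cH:8]1`. On the left of each stands an alkyl azide, `CC[N:4]=[N+:6]=[N-:7]` or `C[N:4]=[N+:6]=[N-:7]`, beside one and the same alkyne, `[CH:8]#[C:9]COC(=O)OC`. The alkyl group sits directly on N4, and N4 is a reacting atom. Its partner C9 is the internal alkyne carbon, and it carries the methylene of the carbonate chain. C8 at the end of the alkyne carries only hydrogen, and it meets N7, the terminal nitrogen of the azide. Two bonds form, N4-C9 and N7-C8. The drawn product `CCn1nncc1COC(=O)OC` holds a five-membered ring of three nitrogens and two carbons. Our one change, ethyl against methyl, stands on an atom that gains a bond.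

What should that change do? From the structures one would expect the group on N4 to come close to the methylene on C9 as the ring closes. The forecaster reasoned that the electronic difference between ethyl and methyl would be tiny. It reasoned that ethyl would take up more room, and that its extra carbon would have to turn away from the carbonate chain. The forecaster expected this to cost a little, so methyl should have the slightly lower barrier. It concluded that the gap would be small enough to call the two barriers the same.

What follows is electronic energy at ωB97M-V/def2-TZVP on geometries from B3LYP-D3(BJ)/def2-SVP in the gas phase, with each barrier counted from the separated molecules, wherever nothing else is named. On direction, the blind forecast that the two barriers would come out about the same does not hold: the barrier in electronic energy above the separated molecules at ωB97M-V/def2-TZVP//B3LYP-D3(BJ)/def2-SVP in the gas phase for the ethyl member, 16.9 kcal/mol, is lower than that for the methyl member, 18.1 kcal/mol. The blind forecast of 0.7 kcal/mol for the gap between the two barriers in electronic energy above the separated molecules at ωB97M-V/def2-TZVP//B3LYP-D3(BJ)/def2-SVP in the gas phase came out 0.5 kcal/mol too small. Going from methyl to ethyl on N4, the barrier in electronic energy above the separated molecules at ωB97M-V/def2-TZVP//B3LYP-D3(BJ)/def2-SVP in the gas phase of the ethyl member lies 1.2 kcal/mol below that of the methyl member.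

Now we look inside the two transition states, and for the bonds and atoms there, the bond orders are of Wiberg's kind, in the IAO basis and the charges are IAO charges, at B3LYP-D3(BJ)/def2-SVP. The group stands on N4. The bond to ask about is N4-C9, and then N7-C8 at the other end of the azide. How do the two compare within the ethyl case? N7-C8 and N4-C9 are about equally far along at the transition state of the ethyl member. Turning to methyl, at the transition state of the methyl member, N7-C8 and N4-C9 are about equally far along. Along the path as a whole, the transition state is early in both members. Setting the bonds and the four ring-forming atoms side by side, the two members are about the same in the share of its change in bond order that N4-C9 has made, the share of its change in bond order that N7-C8 has made, the charge on N4, the charge on N7, the charge on C9 and the charge on C8, all at the transition state.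

Where does the step end? At the product side, the reaction energy in electronic energy between the separate, relaxed molecules of the two sides at ωB97M-V/def2-TZVP//B3LYP-D3(BJ)/def2-SVP in the gas phase for the methyl member, -78.3 kcal/mol, and that for the ethyl member, -78.2 kcal/mol, are about the same. Lastly we put a second pair of barriers on the board: the barrier in electronic energy above the separated molecules at B3LYP-D3(BJ)/def2-SVP in the gas phase for the methyl member, 12.5 kcal/mol, is higher than that for the ethyl member, 10.8 kcal/mol.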